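I start with the drawn structures. The diene is `C/[CH:5]=[CH:6]/[CH:8]=[CH:1]/CO`. C5 carries a methyl group, C1 carries a hydroxymethyl group. The other molecule is `O=C[CH:9]=[CH2:7]`, with the aldehyde group on C9 and a plain methylene end at C7. I commit to the bond changes. C5-C9 forms. C1-C7 forms. C6-C8 rises to a double bond. C5-C6 drops to a single bond, C8-C1 drops to a single bond, C9-C7 drops to a single bond. The product is `C[C@@H]1C=C[C@H](CO)C[C@H]1C=O`, a six-membered carbocycle. At the saddle point the reacting atoms form a ring of six, exo, with the aldehyde carbonyl group s-cis to the reacting C9-C7 double bond.

Now the outlook from the structures alone. The forecaster reasoned that the aldehyde group pulls electron density out of the alkene and so helps the addition. It thought that substituents on both diene termini would push the barrier up somewhat against a bare diene. The forecaster argued that two pi bonds turn into two sigma bonds, so the step should release a lot of energy. It expected the substituted ring to take a bit of that back.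

I need a convention for what comes next: energies are given in electronic energy at ωB97M-V/def2-TZVP//B3LYP-D3(BJ)/def2-SVP in the gas phase, unless something else is named, and a barrier is counted from the separated molecules. For the climb, the calculation finds a barrier of 18.4 kcal/mol in electronic energy above the separated molecules at ωB97M-V/def2-TZVP//B3LYP-D3(BJ)/def2-SVP in the gas phase. On that height, the blind forecast of 18.5 kcal/mol for the barrier in electronic energy above the separated molecules at ωB97M-V/def2-TZVP//B3LYP-D3(BJ)/def2-SVP in the gas phase lies 0.1 kcal/mol over the calculated value and counts as a hit. Then the energy between the two sides, which comes out as a reaction energy of -44.5 kcal/mol in electronic energy between the separate, relaxed molecules of the two sides at ωB97M-V/def2-TZVP//B3LYP-D3(BJ)/def2-SVP in the gas phase. The blind forecast of -38.0 kcal/mol for the reaction energy in electronic energy between the separate, relaxed molecules of the two sides at ωB97M-V/def2-TZVP//B3LYP-D3(BJ)/def2-SVP in the gas phase lies 6.5 kcal/mol over the calculated value.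

Next question: from where do I count? The two partners can meet in a complex, and from that zero the same saddle point shows a barrier of 16.8 kcal/mol in electronic energy above the complex of the two partners at ωB97M-V/def2-TZVP//B3LYP-D3(BJ)/def2-SVP in the gas phase.

Now I keep the geometries and change the level. With the saddle point and the minima on both sides kept as optimised at B3LYP-D3(BJ)/def2-SVP, the barrier in electronic energy above the separated molecules in the gas phase comes to 11.7 kcal/mol at B3LYP-D3(BJ)/def2-SVP, 14.8 kcal/mol at B3LYP-D3(BJ)/def2-TZVP, 16.7 kcal/mol at ωB97X-D/6-311+G(d,p) and 18.4 kcal/mol at ωB97M-V/def2-TZVP. One step at a time: set against B3LYP-D3(BJ)/def2-SVP, B3LYP-D3(BJ)/def2-TZVP//B3LYP-D3(BJ)/def2-SVP raises the barrier, counted from the separated molecules, by 3.2 kcal/mol, both in electronic energy in the gas phase. And the other functional: set against B3LYP-D3(BJ)/def2-SVP, ωB97X-D/6-311+G(d,p)//B3LYP-D3(BJ)/def2-SVP raises the barrier, counted from the separated molecules, by 5.0 kcal/mol, both in electronic energy in the gas phase.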